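`C[S@@:3](=[O:6])[CH2:8]/[CH:9]=[CH:7]/c1cccc(Cl)c1`

I start with what is drawn. Sulfur S3 carries a methyl group, the oxygen O6 and the methylene carbon C8. C8 is joined to C9, and C9 is double-bonded to C7. C7 bears the chlorophenyl ring. The step as drawn is `C[S@@:3](=[O:6])[CH2:8]/[CH:9]=[CH:7]/c1cccc(Cl)c1>>C[S:3][O:6][C@H:7](c1cccc(Cl)c1)[CH:9]=[CH2:8]`.

As drawn, from left to right, this step is a [2,3]-sigmatropic rearrangement of an allylic sulfoxide or selenoxide (the Mislow-Evans type).

Now I read the bonds. C7-O6 forms. C8-S3 breaks. C9-C8 rises to a double bond, C7-C9 drops to a single bond, and S3-O6 drops to a single bond. The methyl group stays on S3, and the ring stays on C7. At the transition state the reacting atoms form a ring of five atoms.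

How hard should this be? The forecaster reasoned that the product would give up the conjugation between the ring and the double bond. It reasoned that the sulfur-oxygen double bond would be traded for a weaker single bond. Both effects should make the step endothermic. The forecaster expected the aryl group on C7 to help the transition state somewhat, since C7 would develop partial cationic or radical character. It thought the lost conjugation would already be felt at the transition state and would raise the barrier slightly.

Now I need numbers. Unless something else is named, an energy here is an electronic energy at ωB97M-V/def2-TZVP on geometries from B3LYP-D3(BJ)/def2-SVP in the gas phase and a barrier is counted from the reactant at its lowest located minimum.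

I take the kinds of energy one at a time, starting from the bare electronic energy. The calculation gives a barrier of 26.5 kcal/mol in electronic energy above the reactant at its lowest located minimum at ωB97M-V/def2-TZVP//B3LYP-D3(BJ)/def2-SVP in the gas phase. The blind forecast of 25.0 kcal/mol for the barrier in electronic energy above the reactant at its lowest located minimum at ωB97M-V/def2-TZVP//B3LYP-D3(BJ)/def2-SVP in the gas phase turned out 1.5 kcal/mol too low, which counts as a hit.

Zero-point energy comes in next. With it I have a barrier of 25.5 kcal/mol in electronic energy with zero-point energy above the reactant at its lowest located minimum at ωB97M-V/def2-TZVP//B3LYP-D3(BJ)/def2-SVP in the gas phase. Enthalpy is the next kind, and here I read a barrier of 25.2 kcal/mol in enthalpy above the reactant at its lowest located minimum at ωB97M-V/def2-TZVP//B3LYP-D3(BJ)/def2-SVP in the gas phase. Free energy comes after that, with a barrier of 25.6 kcal/mol in free energy (harmonic, 1 atm) above the reactant at its lowest located minimum at ωB97M-V/def2-TZVP//B3LYP-D3(BJ)/def2-SVP in the gas phase. Then I turn to the low modes, which give a barrier of 25.5 kcal/mol in free energy (low modes after Grimme, 1 atm) above the reactant at its lowest located minimum at ωB97M-V/def2-TZVP//B3LYP-D3(BJ)/def2-SVP in the gas phase.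

One setting remains. The standard state of a free energy for a dissolved molecule is the fixed reference concentration at which that free energy is counted. Moving to that reference gives a barrier of 25.6 kcal/mol in free energy (harmonic, 1 M) above the reactant at its lowest located minimum at ωB97M-V/def2-TZVP//B3LYP-D3(BJ)/def2-SVP in the gas phase. With the low modes handled as before, I get a barrier of 25.5 kcal/mol in free energy (low modes after Grimme, 1 M) above the reactant at its lowest located minimum at ωB97M-V/def2-TZVP//B3LYP-D3(BJ)/def2-SVP in the gas phase.

That settles the climb. Now I look at where the step leads. The step shows a reaction energy that comes to 2.6 kcal/mol in electronic energy between the minima at the two ends of the path at ωB97M-V/def2-TZVP//B3LYP-D3(BJ)/def2-SVP in the gas phase. I also find a reaction energy that comes to -6.3 kcal/mol in electronic energy between the minima at the two ends of the path at B3LYP-D3(BJ)/def2-SVP in the gas phase. The step has a reaction energy that comes to 2.1 kcal/mol in electronic energy between the reactant and the product, each at its lowest located minimum at ωB97M-V/def2-TZVP//B3LYP-D3(BJ)/def2-SVP in the gas phase. The blind forecast of 10.0 kcal/mol for the reaction energy in electronic energy between the reactant and the product, each at its lowest located minimum at ωB97M-V/def2-TZVP//B3LYP-D3(BJ)/def2-SVP in the gas phase turned out 7.9 kcal/mol too high.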